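At the reactant end of the path stand the two partners of the step, each with its bonds as drawn: `C/[N+:5]([O-:3])=[CH:4]/C1CC1.C[C:9]#[C:1]C=O>>C[N:5]1[O:3][C:1](C=O)=[C:9](C)[C@H:4]1C1CC1`.

As drawn, from left to right, this step is a 1,3-dipolar cycloaddition of a nitrone to an alkyne.

Read the left side atom by atom. In the nitrone N5 carries a methyl group and a positive formal charge, O3 is bonded to N5 and carries the negative formal charge, and C4 is joined to N5 by a double bond. C4 also holds one hydrogen and a cyclopropyl ring. In the alkyne C9 and C1 are joined by a triple bond; C9 carries a methyl group and C1 carries an aldehyde group. Two bonds form: C4-C9 and O3-C1. The product `C[C:9]1=[C:1](C=O)[O:3][N:5](C)[C@@H:4]1C1CC1` carries a five-membered ring, which holds the oxygen and the nitrogen side by side. C4-N5 drops to a single bond, and C9-C1, triple on the left, is drawn double on the right. The methyl group on N5, the cyclopropyl ring on C4, the methyl group on C9 and the aldehyde group on C1 all stay on their atoms.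

The energies and bond orders need their terms. Unless something else is named, an energy here is an electronic energy at B3LYP-D3(BJ)/def2-SVP in the gas phase and a barrier is counted from the complex of the two partners. The bond orders are of Wiberg's kind, in the IAO basis. How far apart do C4 and C9 stand, and O3 and C1, near the start of the stretch in which the bonds change? 2% into the stretch of the path in which the bonds change, the electronic energy at B3LYP-D3(BJ)/def2-SVP in the gas phase stands at 8.2 kcal/mol above the complex of the two partners; C4-C9 is 2.58 Å long (bond order 0.07), O3-C1 is 2.54 Å long (0.05).

Where does the transition state lie? The transition state comes at 36% of the stretch of the path in which the bonds change. And how high is it? The calculation finds a barrier that comes to 17.2 kcal/mol above the complex of the two partners, in electronic energy at B3LYP-D3(BJ)/def2-SVP in the gas phase. Beside this stands a barrier that comes to 20.2 kcal/mol above the complex of the two partners, in electronic energy at ωB97M-V/def2-TZVP//B3LYP-D3(BJ)/def2-SVP in the gas phase.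

How far have the bond changes come at that saddle point? Judged by how far the bond changes have come at the transition state, 33% on average (under 40% early, over 60% late), the transition state is early; the per cent of the stretch says where it lies on the way, which is another measure. Which of the two new bonds has come further there, C4-C9 or O3-C1? At the transition state, O3-C1 is less advanced than C4-C9.

What do C4-C9 and O3-C1 look like on the descent from the saddle point? 50% into the stretch of the path in which the bonds change, the electronic energy at B3LYP-D3(BJ)/def2-SVP in the gas phase stands at 13.9 kcal/mol above the complex of the two partners; C4-C9 is 1.80 Å long (bond order 0.68), O3-C1 is 2.17 Å long (0.37). At 50% of that stretch the path is not yet at its end: the energy there lies 50.7 kcal/mol above the minimum at the product end of the path. The step has a reaction energy that comes to -36.8 kcal/mol between the minima at the two ends of the path, in electronic energy at B3LYP-D3(BJ)/def2-SVP in the gas phase.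

Do C4-C9 and O3-C1 change together or one after the other? Along the path O3-C1 lags behind C4-C9. C4-C9 reaches half of its change at 40% of the stretch of the path in which the bonds change, while O3-C1 reaches half of its change at 64% of that stretch. Along the path the bonds change in one stage.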